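Question: how does the four-membered lactone `O=[C:7]1[O:4][CH2:6][C@@H:2]1C(F)(F)F` come apart into `O=C=CC(F)(F)F` and `C=O`, and where on the path does the energy peak?

Start with what the drawing shows. The ring has four members: the carbonyl carbon C7, the ring oxygen O4, the methylene carbon C6 and the stereocentre C2. C7 carries the exocyclic carbonyl oxygen. C2 carries a hydrogen and the trifluoromethyl group. C6 carries two hydrogens and sits between O4 and C2. To reach the two fragments, C2-C6 breaks and O4-C7 breaks. Of the two ring bonds that remain, C2-C7 rises to a double bond in the fragment that keeps the trifluoromethyl group, and C6-O4 rises to a double bond in the small aldehyde.

What would one expect from the structures alone? The forecaster reasoned that the two fragments should lie well above the closed ester in energy. It reasoned that such a step should place its transition state late. On the sequence, the forecaster pictured the reverse union as starting with attack of the aldehyde oxygen on the carbonyl carbon of the other fragment, so that the carbon-carbon bond would close at the end. The cleavage should then mirror this, with C2-C6 expected to change before O4-C7. The forecaster thought that negative character would build on C2 and that the trifluoromethyl group there should stabilise it. It judged that the lag between the two bonds would create no intermediate, so that a single stage should result. The forecaster assumed that a fragmentation into such a high-energy product should demand a barrier above that of the usual loss of carbon dioxide from lactones of this kind.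

Now the path itself. Two conventions are needed: the bond orders are of Wiberg's kind, in the IAO basis, and energies are given in electronic energy at B3LYP-D3(BJ)/def2-SVP in the gas phase, unless something else is named, and a barrier is counted from the minimum at the reactant end of the path.

On the way up, look at the two ring bonds that have to go. 24% into the stretch of the path in which the bonds change, the electronic energy at B3LYP-D3(BJ)/def2-SVP in the gas phase stands at 35.4 kcal/mol above the minimum at the reactant end of the path; C2-C6 is 1.83 Å long (bond order 0.86), O4-C7 is 1.41 Å long (0.92).

Next, where does the top lie? The transition state comes at 62% of the stretch of the path in which the bonds change. Concerning its position, the blind forecast that the transition state would be late does not hold: judged by how far the bond changes have come, the transition state is central.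

The top of the path stands for a 56.7 kcal/mol barrier in electronic energy above the minimum at the reactant end of the path at B3LYP-D3(BJ)/def2-SVP in the gas phase. A single-point energy on the same geometries yields a 60.5 kcal/mol barrier in electronic energy above the minimum at the reactant end of the path at ωB97M-V/def2-TZVP//B3LYP-D3(BJ)/def2-SVP in the gas phase. For the height, the blind forecast of 52.0 kcal/mol for the barrier in electronic energy above the minimum at the reactant end of the path at B3LYP-D3(BJ)/def2-SVP in the gas phase came out 4.7 kcal/mol too low.

Beyond the top, look again at the same two distances and their bond orders. 74% into the stretch of the path in which the bonds change, the electronic energy at B3LYP-D3(BJ)/def2-SVP in the gas phase stands at 54.2 kcal/mol above the minimum at the reactant end of the path; C2-C6 is 2.44 Å long (bond order 0.16), O4-C7 is 1.87 Å long (0.32).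

Do the two bonds go one after the other? C2-C6 is half changed at 54% of the stretch of the path in which the bonds change, and O4-C7 is half changed at 60% of that stretch. As to the sequence, the blind forecast that C2-C6 would change before O4-C7 along the path has the numbers leaning in its favour: they put C2-C6 ahead, though not by enough on every measure for a firm call.

What remains is the number of stages. The forecast that the path would run in one stage holds: the path has a single stage.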